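A: The forecaster thought of the empty p orbital on boron when it saw the structures.

B: Which structures are we talking about?

A: This reaction: `C[B:4](C)[CH2:8]/[CH:2]=[CH:1]/c1cccc([N+](=O)[O-])c1>>C[B:4](C)[C@@H:1](c1cccc([N+](=O)[O-])c1)[CH:2]=[CH2:8]`. The step drawn here, read from left to right, is a 1,3-borotropic shift of an allylboron compound.

B: Read the drawing for me before anything else. What is attached to what?

A: On the left, B4 carries two methyl groups and is bonded to C8, the methylene end of the allyl unit. C2 is the middle carbon of that unit. C1 is the far end, and it carries the benzene ring with its nitro group. The double bond on the left joins C2 and C1. On the right, boron is bonded to C1, and the double bond joins C8 and C2.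

B: So which bonds change?

A: B4-C1 forms and B4-C8 breaks. C8-C2 rises to a double bond, and C2-C1 drops to a single bond.

B: With only that drawing to go on, what did the forecaster make of the height of the barrier?

A: The forecaster reasoned that the step would need no charge separation. It reasoned that boron would stay trivalent throughout. The forecaster expected both points to keep the barrier down. It thought the allyl fragment would carry some anionic character at the saddle point. The forecaster argued that the nitro-bearing ring would delocalise this charge and lower the barrier somewhat.

B: And the look of the transition state? What was that reasoning built on?

A: It started from the two ends of the step. The forecaster reasoned that the product would lose the conjugation between the double bond and the ring. It judged that boron would also be slightly worse off on a secondary carbon than on a primary one. The step should therefore be somewhat endergonic. The forecaster concluded that the transition state should be late.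

B: What would a late transition state mean for the two boron bonds?

A: The forming bond B4-C1 should already be fairly short, and the breaking bond B4-C8 should be noticeably stretched.

B: Good, those are the commitments. Now the calculation. How high is the climb?

A: First the convention: unless something else is named, an energy here is a free energy (low modes after Grimme, 1 M) at ωB97M-V/def2-TZVP on geometries from B3LYP-D3(BJ)/def2-SVP in the gas phase, and a barrier is counted from the minimum at the reactant end of the path. In the calculation, the barrier in free energy (low modes after Grimme, 1 M) above the minimum at the reactant end of the path in the gas phase, always with the saddle point and the minima on both sides as optimised at B3LYP-D3(BJ)/def2-SVP, comes to 18.4 kcal/mol at B3LYP-D3(BJ)/def2-SVP, 21.2 kcal/mol at B3LYP/6-31G(d), 13.3 kcal/mol at M06-2X/6-31G(d), 16.6 kcal/mol at ωB97X-D/6-311+G(d,p) and 15.2 kcal/mol at ωB97M-V/def2-TZVP. The blind forecast of 14.0 kcal/mol for the barrier in free energy (low modes after Grimme, 1 M) above the minimum at the reactant end of the path at ωB97M-V/def2-TZVP//B3LYP-D3(BJ)/def2-SVP in the gas phase was 1.2 kcal/mol too low, which counts as a hit.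

B: Does a continuum medium move that climb?

A: Two cases will do. Going from the gas phase to the SMD (solvation model based on density) continuum model of toluene at B3LYP-D3(BJ)/def2-SVP, in electronic energy, moves the barrier, counted from the minimum at the reactant end of the path, by 0.1 kcal/mol, which counts as about the same. Going from the gas phase to the SMD (solvation model based on density) continuum model of acetonitrile at B3LYP-D3(BJ)/def2-SVP, in electronic energy, moves the barrier, counted from the minimum at the reactant end of the path, by 0.6 kcal/mol, which counts as about the same.

B: How do the two ends of the path compare?

A: Between them stands a reaction energy of 3.8 kcal/mol in free energy (low modes after Grimme, 1 M) between the minima at the two ends of the path at ωB97M-V/def2-TZVP//B3LYP-D3(BJ)/def2-SVP in the gas phase.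

B: Is there anything on the way from one end to the other, or only the saddle point?

A: The path runs in one stage.

B: Then take the bond that forms. Where does it stand at the saddle point?

A: The optimised structures have B4-C1 measuring 1.61 Å at the product end of the path and B4-C1 measuring 1.78 Å at the transition state. As for this distance, the forecast of 2.12 Å for B4-C1 was 0.34 Å too long.

B: And the bond that breaks?

A: Next comes B4-C8 measuring 1.59 Å at the reactant end of the path, and then B4-C8 measuring 1.94 Å at the transition state. The forecast of 2.22 Å for B4-C8 was 0.28 Å too long.

B: Distances are one measure. How far have the bonds come in electronic terms, and what does boron's charge do?

A: Charges are IAO charges and bond orders are Wiberg bond orders in the IAO basis, at B3LYP-D3(BJ)/def2-SVP. Boron appears as B4 with a charge of 0.36 e at the reactant end of the path and B4 with a charge of 0.21 e at the transition state. The saddle point has B4-C1 with a bond order of 0.61 and B4-C8 with a bond order of 0.48.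

B: What about the carbon skeleton of the allyl unit?

A: There the saddle point has C8-C2 with a bond order of 1.38 and C2-C1 with a bond order of 1.16.

B: How far along is each boron bond, then, as a share of its change?

A: B4-C1 has made 66% of its change in bond order. B4-C8 has made 52% of its change in bond order. Across the pair, the calculation has a synchronicity of 0.88 at the transition state, and on average the two forming and breaking bonds stand at 59% of their change in bond order at the transition state.

B: So where does the transition state stand on the path?

A: The blind forecast that the transition state would be late does not hold: this is a central transition state.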